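The structures in `CC(C)/[CH:7]=[S+:2]/[O-:3].C[C:1]#[C:6]c1cccnc1>>CC(C)[C@H:7]1[S:2][O:3][C:1](C)=[C:6]1c1cccnc1` show what sits at each reacting atom. C7 carries an isopropyl group and a hydrogen and is doubly bonded to S2. S2 bears the formal positive charge, and O3, bound to S2, bears the formal negative charge. In the alkyne, C1 carries a methyl group, and C6 carries a pyridine ring, attached through one of its ring carbons. Two bonds form, and each joins one partner to the other: C7-C6 and O3-C1. C7-S2 drops to a single bond, and C6-C1 ends as a double bond. The product is a five-membered ring, with the atoms C7, S2, O3, C1 and C6 in sequence. The isopropyl group stays on C7, the methyl group on C1 and the pyridine ring on C6, and S2 remains bonded to both C7 and O3.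

As drawn, from left to right, this step is a 1,3-dipolar cycloaddition of a sulfine (a thiocarbonyl oxide) to an alkyne.

How high is the barrier of this step, and from which point is it counted? Does one saddle point carry one number, or several, once the method for its energy changes? And what does a surrounding solvent, treated as a continuum, do to that number?

A convention comes first: unless something else is named, an energy here is an electronic energy at ωB97M-V/def2-TZVP on geometries from B3LYP-D3(BJ)/def2-SVP in the gas phase, and a barrier is counted from the complex of the two partners. The step faces a 27.6 kcal/mol barrier in electronic energy above the complex of the two partners at ωB97M-V/def2-TZVP//B3LYP-D3(BJ)/def2-SVP in the gas phase. The geometries stay in place while the method for the energy changes, and the barrier in electronic energy above the complex of the two partners in the gas phase, always with the saddle point and the minima on both sides as optimised at B3LYP-D3(BJ)/def2-SVP, comes to 19.8 kcal/mol at B3LYP-D3(BJ)/def2-SVP, 28.3 kcal/mol at M06-2X/def2-TZVP, 18.6 kcal/mol at PBE0-D3(BJ)/def2-SVP, 24.0 kcal/mol at PBE0-D3(BJ)/def2-TZVP and 27.6 kcal/mol at ωB97M-V/def2-TZVP. Each of these values can be read against the level that produced the geometries. The first comparison is this: set against B3LYP-D3(BJ)/def2-SVP, M06-2X/def2-TZVP//B3LYP-D3(BJ)/def2-SVP raises the barrier, counted from the complex of the two partners, by 8.5 kcal/mol, both in electronic energy in the gas phase. The second has the same form: set against B3LYP-D3(BJ)/def2-SVP, PBE0-D3(BJ)/def2-SVP//B3LYP-D3(BJ)/def2-SVP lowers the barrier, counted from the complex of the two partners, by 1.2 kcal/mol, both in electronic energy in the gas phase. The third completes the series: set against B3LYP-D3(BJ)/def2-SVP, PBE0-D3(BJ)/def2-TZVP//B3LYP-D3(BJ)/def2-SVP raises the barrier, counted from the complex of the two partners, by 4.1 kcal/mol, both in electronic energy in the gas phase.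

Two solvents, each under two continuum models, remain. For the first solvent, going from the gas phase to a conductor-like polarizable continuum model of acetonitrile at B3LYP-D3(BJ)/def2-SVP, in electronic energy, raises the barrier, counted from the complex of the two partners, by 1.1 kcal/mol, and going from the gas phase to the SMD (solvation model based on density) continuum model of acetonitrile at B3LYP-D3(BJ)/def2-SVP, in electronic energy, moves the barrier, counted from the complex of the two partners, by 1.0 kcal/mol, which counts as about the same. For the second solvent, going from the gas phase to a conductor-like polarizable continuum model of toluene at B3LYP-D3(BJ)/def2-SVP, in electronic energy, moves the barrier, counted from the complex of the two partners, by 0.6 kcal/mol, which counts as about the same, and going from the gas phase to the SMD (solvation model based on density) continuum model of toluene at B3LYP-D3(BJ)/def2-SVP, in electronic energy, moves the barrier, counted from the complex of the two partners, by 0.5 kcal/mol, which counts as about the same.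

Where does the step lead? The path ends with a -54.3 kcal/mol reaction energy in electronic energy between the minima at the two ends of the path at B3LYP-D3(BJ)/def2-SVP in the gas phase. The step has a -45.6 kcal/mol reaction energy in electronic energy between the minima at the two ends of the path at ωB97M-V/def2-TZVP//B3LYP-D3(BJ)/def2-SVP in the gas phase.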